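`[Pd:2]<-1([c:1]2c3c(c(=O)oc2OCCC2CCCC2)cccc3)(<-[CH2:5]=[CH:4]1C(OC)=O)([Br:6])<-[P:3](C(C)(C)C)(C(C)(C)C)c1c(-c2ccccc2)cccc1`

Our organic partner is an isocoumarin, a lactone ring fused to a benzene ring, and it sits on Pd2 through its ring carbon C1. The carbon next to C1 in that lactone ring carries an oxygen, and from this oxygen an ethyl chain runs out to a cyclopentane ring. Methyl acrylate sits on the same metal through C4 and C5, with the ester on C4. We sketch the step on the board: `[Pd:2]<-1([c:1]2c3c(c(=O)oc2OCCC2CCCC2)cccc3)(<-[CH2:5]=[CH:4]1C(OC)=O)([Br:6])<-[P:3](C(C)(C)C)(C(C)(C)C)c1c(-c2ccccc2)cccc1>>[Pd:2]<-1(<-[P:3](c2ccccc2-c2ccccc2)(C(C)(C)C)C(C)(C)C)([Br:6])[C@@H:4](C(=O)OC)[CH2:5][c:1]21c1ccccc1c(=O)oc2OCCC1CCCC1`. Let us read what we have drawn. An arrow in the drawing shows a ligand atom that lends electrons to the metal, and neighbouring carbons with arrows are held side-on as one unit. At the start Pd2 carries a biphenylyl di-tert-butylphosphine and bromide. The step is the shift of an aryl carbon from palladium to a bound alkene. In the drawing C1-C5 forms while Pd2-C5 breaks, C4-C5 drops from a double to a single bond, Pd2-C4 turns from an arrow into a single bond and Pd2-C1 loosens. C1 stays on Pd2 at the end in a looser hold, drawn as an arrow. The neural network potential OrbMol v2 gave both energies and geometries. At the start C1 stands across Pd2 from Br6, at the end C4 from P3, and no rearranged form was computed. This is one step of the cycle, from a complex treated as formed. At the start the alkene already lies in the plane of the other ligands, and the cost of turning it from an upright form is not counted.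

The forecaster was given the drawing, the kind of step, the method and a note on the starting form, and no number. The forecaster sent the aryl carbon C1 to the unsubstituted end C5, leaving palladium on C4, and reasoned that an electron-rich aryl, enriched further by its alkoxy neighbour, attacks the electrophilic end of an acrylate. It judged the electron-poor alkene firmly held by electrons flowing back from the metal, a hold that cost energy to undo yet left C5 a good acceptor. Bromide opposite C1 in a neutral complex seemed to leave the bond from Pd2 to C1 fairly strong, which pointed to a moderate barrier and not a very low barrier. Against that it weighed the phosphine crowding the square plane, and an aryl hindered on both flanks, by the alkoxy chain and a peri hydrogen, which stood roughly perpendicular to the plane and offered its filled orbital to C5. It reasoned that trading a pi bond for a carbon-carbon sigma bond was exothermic, and that the remaining contact between palladium and C1 partly filled the vacated site, though more weakly than a full ligand. It pictured a moderately early to central saddle, with the metal still holding the aryl carbon almost as firmly as at the start.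

We turn to the calculation. OrbMol v2 approximates ωB97M-V/def2-TZVPD, and a small network trained at this level on like steps corrected the electronic energies. First we mark the new bond on the board. In the starting form C1-C5 is 2.62 Å, at the top of the barrier 2.06 Å, in the final form 1.53 Å. Barriers count from the starting minimum, in gas-phase electronic energy, unless said otherwise. What does the climb cost? We write down a climb of 6.5 kcal/mol in electronic energy to the saddle point. The path was followed from a single starting conformer. The forecast of 14.0 kcal/mol for the barrier in electronic energy turned out 7.5 kcal/mol too high. And the whole step? Counted from the start, the final form is 14.6 kcal/mol lower in electronic energy. For end minus start in electronic energy the forecast stood at -12.0 kcal/mol, 2.6 kcal/mol too high. We add 6.2 kcal/mol as the free energy of activation at 298 K and one atmosphere (Grimme's treatment of low modes), and the free energy of the step at 298 K comes to -13.9 kcal/mol. Thermal terms were taken from the uncorrected potential. We also note an activation barrier of 21.1 kcal/mol in electronic energy for the way back. Now we go back to the saddle point and test the geometry. The forecast of 2.00 Å for C1-C5 at the transition state came out 0.06 Å too short. In the starting form Pd2-C1 is 2.05 Å, at the top of the barrier 2.11 Å. For Pd2-C1 at the transition state the guess, 2.11 Å, equals what was computed. Next comes the alkene on the metal. Pd2-C5 comes to 2.46 Å at the top of the barrier, against 2.43 Å in the starting form and 2.70 Å in the final form. Pd2-C4 is 2.16 Å at the top of the barrier and 2.04 Å in the final form. C4-C5 passes from 1.35 Å in the starting form to 1.41 Å at the top of the barrier and to 1.52 Å in the final form. The remaining ligands finish the board. Pd2-P3 is 2.37 Å in the starting form, 2.41 Å at the top of the barrier and 2.48 Å in the final form. Pd2-Br6 moves from 2.53 Å in the starting form to 2.48 Å at the top of the barrier and to 2.45 Å in the final form. The angle C1-Pd2-C4 moves from 103° in the starting form to 88° at the top of the barrier.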